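Two bonds have to be made in `c1ccc([N-:4][N+:7]#[CH:2])cc1.CC[C:8]#[CH:1]>>CC[c:8]1[n:4](-c2ccccc2)[n:7][cH:2][cH:1]1`: C2-C1 and N4-C8. The drawing marks no bond as broken outright. C2 is the carbon end of the nitrile imine and is joined to N7, and N4 at the other end carries the phenyl ring. C1 is the terminal alkyne carbon, and C8 carries the ethyl group. Once both new bonds stand, C2, N7, N4, C8 and C1 make up a five-membered ring. The step drawn here, read from left to right, is a 1,3-dipolar cycloaddition of a nitrile imine to an alkyne. At the transition state the reacting atoms form a ring of five atoms.

How high is the climb to that saddle point? When a colleague quotes "the barrier", which number is meant? And how far apart do the numbers for this one saddle point lie?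

For what comes next, energies are given in electronic energy at ωB97M-V/def2-TZVP//B3LYP-D3(BJ)/def2-SVP in the gas phase and a barrier is counted from the separated molecules, unless something else is named. The calculation gives the step a barrier that comes to 8.2 kcal/mol above the separated molecules, in electronic energy at ωB97M-V/def2-TZVP//B3LYP-D3(BJ)/def2-SVP in the gas phase. That is the bare starting figure, and each correction from here on is one stop along a single line. The next stop is a barrier that comes to 8.8 kcal/mol above the separated molecules, in electronic energy with zero-point energy at ωB97M-V/def2-TZVP//B3LYP-D3(BJ)/def2-SVP in the gas phase. After that comes a barrier that comes to 8.6 kcal/mol above the separated molecules, in enthalpy at ωB97M-V/def2-TZVP//B3LYP-D3(BJ)/def2-SVP in the gas phase.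

The free energy of activation is the gap in Gibbs free energy between the transition state and the starting molecules, and it is the quantity that enters the rate constant. For this step the saddle point stands at a barrier that comes to 20.4 kcal/mol above the separated molecules, in free energy (harmonic, 1 atm) at ωB97M-V/def2-TZVP//B3LYP-D3(BJ)/def2-SVP in the gas phase. Handling the low modes another way brings a barrier that comes to 21.4 kcal/mol above the separated molecules, in free energy (low modes after Grimme, 1 atm) at ωB97M-V/def2-TZVP//B3LYP-D3(BJ)/def2-SVP in the gas phase.

The standard state is the last thing to change. The harmonic figure then becomes a barrier that comes to 18.5 kcal/mol above the separated molecules, in free energy (harmonic, 1 M) at ωB97M-V/def2-TZVP//B3LYP-D3(BJ)/def2-SVP in the gas phase. The figure with the treated low modes becomes a barrier that comes to 19.5 kcal/mol above the separated molecules, in free energy (low modes after Grimme, 1 M) at ωB97M-V/def2-TZVP//B3LYP-D3(BJ)/def2-SVP in the gas phase.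

Where does the step lead once the ring is closed? The step has a -104.5 kcal/mol reaction energy between the minima at the two ends of the path, in electronic energy at ωB97M-V/def2-TZVP//B3LYP-D3(BJ)/def2-SVP in the gas phase. The path shows a -101.0 kcal/mol reaction energy between the minima at the two ends of the path, in electronic energy at B3LYP-D3(BJ)/def2-SVP in the gas phase.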